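The bonds to be made and broken are read off the reaction as drawn, `O=[c:4]1[o:2][n:3][c:8](-[c:9]2ccccc2Br)[o:1]1>>O=[C:4]=[O:2].Brc1cccc[c:9]1[N:3]=[C:8]=[O:1]`: C9-N3 forms, while C9-C8, N3-O2 and C4-O1 break. As drawn, from left to right, this step is a loss of carbon dioxide from a dioxazolone to an isocyanate (the Lossen type).

The reactant `O=[c:4]1[o:2][n:3][c:8](-[c:9]2ccccc2Br)[o:1]1` is built on a five-membered ring of two carbon atoms, two oxygen atoms and one nitrogen atom, and it carries a benzene ring as its one substituent. Going round the five-membered ring by labels, C4 is joined to O1 and O2 and carries a carbonyl oxygen outside the ring, which has no label of its own. O2 is joined to N3, N3 to C8, and C8 to O1, which is joined back to C4. Outside the ring, C8 carries the aryl group through C9. That group has a bromine atom on one of the two ring carbons next to C9, and the other ring carbon next to C9 carries hydrogen. The bromine therefore stands ortho to C9 on both sides of the reaction. N3, O1 and O2 carry no substituent, and neither C4 nor C8 carries hydrogen.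

Cutting N3-O2 and C4-O1 divides the five ring atoms into two sets: C4 with O2, and N3 with C8 and O1. The first set, with the carbonyl oxygen on C4, is the carbon dioxide `O=[C:4]=[O:2]`, in which O2-C4 rises to a double bond. The second set is the heart of the isocyanate `[O:1]=[C:8]=[N:3][c:9]1ccccc1Br`, a chain of N3, C8 and O1 with C8 in the middle, in which C8-O1 rises to a double bond. N3 and C8 remain joined on both sides of the arrow. The aryl group changes its point of attachment: C9-C8 breaks, and the new bond C9-N3 ties the same ring carbon to the neighbouring nitrogen. The bromine and the rest of the benzene ring stay as drawn, and all these changes belong to the same step.

Counted from the minimum at the reactant end of the path, the energies are electronic, at B3LYP-D3(BJ)/def2-SVP in the gas phase; how far a bond has come is measured by the share made of its change in Wiberg bond order from end to end of the path. 38.5 kcal/mol up to the saddle point, -51.1 kcal/mol from end to end of the path. The saddle point in numbers: C9-N3 2.14 Å (bond order 0.18), C9-C8 1.53 Å (bond order 0.84), N3-O2 1.93 Å (bond order 0.36) and C4-O1 2.10 Å (bond order 0.21). On the mean the four forming and breaking bonds have come 44% of their way at the saddle point; the 65 steps of its class computed alike show a median of 45%, eight of ten between 44% and 46%: this step lies at the lower edge of that span. Cut in two at their median reaction energy, -46.0 kcal/mol, these steps part so: the more downhill half has its saddle points at a median of 45%, the other half at 46%: in this class the two halves do not part clearly; this step is of the more downhill half. Its class beside two others computed alike, in the order of their median reaction energies; each gives that median and the median of how far the bonds have come at the saddle points: this step's class, 65 steps: -46.0 kcal/mol, 45%; a rearrangement of an isocyanide to a nitrile, 195 steps: -19.3 kcal/mol, 61%; an ester pyrolysis (syn elimination of an acid from a carboxylic or carbonic ester), 54 steps: +9.6 kcal/mol, 53%.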